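Notes to self, on what "the barrier" of one saddle point means. Reading the labels off `C[C:5](Br)=[CH2:8].FC(F)(F)c1cccc([C:1](=[O:7])[O:3][OH:6])c1>>C[C@@:5]1(Br)[CH2:8][O:6]1.FC(F)(F)c1cccc([C:1]([OH:7])=[O:3])c1`: C5 carries a bromine and a methyl group and is doubly bonded to C8, a methylene end. On the other partner, O6 is the outer oxygen of the peroxy unit and holds H6. O6 is joined to O3, O3 is bonded to the carbonyl carbon C1, and C1 is double-bonded to O7 and attached to a benzene ring with a trifluoromethyl group meta to it.

Comparing the two sides, C8-O6 and C5-O6 form, H6-O7 forms, and O6-H6 and O6-O3 break. C8-C5 drops to a single bond, C1-O7 drops to a single bond, and O3-C1 rises to a double bond. The product `C[C@@]1(Br)CO1` has a three-membered ring, with bromine and methyl on one ring carbon, and `O=C(O)c1cccc(C(F)(F)F)c1` is the acid left behind. As drawn, from left to right, this step is an epoxidation of an alkene by a peracid (the Prilezhaev reaction).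

So what number goes with this step? How high is the saddle point, counted from where, and does the number move when the energies are evaluated another way? For a reference, unless something else is named, barriers are counted from the separated molecules and given in electronic energy, in the gas phase, at ωB97M-V/def2-TZVP//B3LYP-D3(BJ)/def2-SVP. The calculation finds a 24.5 kcal/mol barrier above the separated molecules, in electronic energy at ωB97M-V/def2-TZVP//B3LYP-D3(BJ)/def2-SVP in the gas phase.

There is a second zero to count from: the minimum at the reactant end of the path, where the two partners have formed a complex. Counted from there, the same saddle point has a 31.2 kcal/mol barrier above the complex of the two partners, in electronic energy at ωB97M-V/def2-TZVP//B3LYP-D3(BJ)/def2-SVP in the gas phase. Where the geometries were optimised, how far apart do the two zeros lie? Counted from the complex of the two partners the barrier in electronic energy at B3LYP-D3(BJ)/def2-SVP in the gas phase is 9.6 kcal/mol higher than counted from the separated molecules. The depth of the complex is no sharp number here: in a double-zeta basis close partners borrow each other's basis functions, and that lowers both the complex and the transition state by a few kcal/mol against the separated molecules.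

Now hold the structures fixed and change only the energy evaluation: what does each method give? With the saddle point and the minima on both sides kept as optimised at B3LYP-D3(BJ)/def2-SVP, the barrier in electronic energy above the separated molecules in the gas phase comes to 12.9 kcal/mol at B3LYP-D3(BJ)/def2-SVP, 14.2 kcal/mol at B3LYP-D3(BJ)/def2-TZVP, 17.5 kcal/mol at PBE0-D3(BJ)/def2-TZVP and 24.5 kcal/mol at ωB97M-V/def2-TZVP. Keeping the functional, in electronic energy in the gas phase, the change from B3LYP-D3(BJ)/def2-SVP to B3LYP-D3(BJ)/def2-TZVP//B3LYP-D3(BJ)/def2-SVP raises the barrier, counted from the separated molecules, by 1.3 kcal/mol. Changing functional and basis in one go, in electronic energy in the gas phase, the change from B3LYP-D3(BJ)/def2-SVP to PBE0-D3(BJ)/def2-TZVP//B3LYP-D3(BJ)/def2-SVP raises the barrier, counted from the separated molecules, by 4.6 kcal/mol.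

That leaves the question of where the step leads. The step has a -54.1 kcal/mol reaction energy between the minima at the two ends of the path, in electronic energy at B3LYP-D3(BJ)/def2-SVP in the gas phase. The same step has a -54.3 kcal/mol reaction energy between the minima at the two ends of the path, in electronic energy at ωB97M-V/def2-TZVP//B3LYP-D3(BJ)/def2-SVP in the gas phase.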